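What lay before the forecaster was one drawing: `CC/[CH:4]=[CH:6]/[CH2:7][S@+:9](C)[CH-:8]C(=O)OC>>CC[C@@H:4]([CH:6]=[CH2:7])[C@@H:8](C(=O)OC)[S:9]C`. The forecaster thought of C8 as a carbanionic carbon held next to the positive sulfur S9 and stabilised by the ester group.

As drawn, from left to right, this step is a [2,3]-sigmatropic rearrangement of an allylic sulfonium or ammonium ylide.

What can be read off the drawing with certainty? C8 carries the negative charge and the ester group, S9 carries the positive charge and a methyl group, and the ethyl group stands on C4. C4-C8 forms and C7-S9 breaks, while C6-C7 rises to a double bond and C4-C6 drops to a single bond.

Everything beyond that has to be reasoned, so the first question is the height of the barrier. How high should it be? The forecaster reasoned that the ester group would lower the energy of the ylide and that this would raise the barrier. It thought that C8 would be less eager to leave its conjugation with the carbonyl. It reasoned that the ethyl group on C4 would slightly disfavour bond formation at that carbon. It judged that sulfur would be a good leaving partner. The forecaster concluded that these opposing effects would settle on one figure for the barrier.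

What should the two changing bonds measure at the saddle point? The forecaster expected C4-C8 to stay long because C8 would still be partly delocalised into the ester. It expected C7-S9 to be stretched well beyond its normal length. And how should the transition state look? The forecaster reasoned that charge neutralisation and bond exchange would balance, and that the saddle point would sit centrally between reactant and product.

All of this needs testing against the calculation, and any number needs its setting first. The setting, unless another is named: electronic energy, M06-2X/def2-TZVP//B3LYP-D3(BJ)/def2-SVP, the gas phase, with a barrier measured from the minimum at the reactant end of the path.

How firm is the height itself, once the method for the energy is varied on a single geometry? With the saddle point and the minima on both sides kept as optimised at B3LYP-D3(BJ)/def2-SVP, the barrier in electronic energy above the minimum at the reactant end of the path in the gas phase comes to 6.5 kcal/mol at B3LYP-D3(BJ)/def2-SVP, 10.0 kcal/mol at PBE0-D3(BJ)/def2-SVP, 13.3 kcal/mol at PBE0-D3(BJ)/def2-TZVP, 14.2 kcal/mol at ωB97X-D/6-311+G(d,p) and 15.8 kcal/mol at M06-2X/def2-TZVP. The blind forecast of 17.0 kcal/mol for the barrier in electronic energy above the minimum at the reactant end of the path at M06-2X/def2-TZVP//B3LYP-D3(BJ)/def2-SVP in the gas phase came out 1.2 kcal/mol too high, which counts as a hit.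

A barrier says nothing yet about the balance of the whole step, so that has to be asked separately. For the step from end to end the calculation gives a reaction energy of -32.3 kcal/mol in electronic energy between the minima at the two ends of the path at M06-2X/def2-TZVP//B3LYP-D3(BJ)/def2-SVP in the gas phase.

Next comes the geometry, and each length needs a reference point. For the new bond, the optimised product end of the path has C4-C8 measuring 1.54 Å at the product end of the path. The saddle point has C4-C8 measuring 2.61 Å at the transition state. The forecast of 2.30 Å for C4-C8 came out 0.31 Å too short.

The bond that breaks needs the same two questions: where does it start, and where does it stand at the saddle point? The optimised reactant has C7-S9 measuring 1.91 Å at the reactant end of the path. The saddle point has C7-S9 measuring 2.45 Å at the transition state. On the breaking bond, the forecast of 2.40 Å for C7-S9 came out 0.05 Å too short, which counts as a hit.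

Lengths alone leave open how far each change has gone, and for that a bond order is needed. The charges are IAO charges and the bond orders are of Wiberg's kind, in the IAO basis, at B3LYP-D3(BJ)/def2-SVP. The saddle point carries C4-C8 with a bond order of 0.21 at the transition state and C7-S9 with a bond order of 0.35. Within the allyl fragment it carries C6-C7 with a bond order of 1.41 and C4-C6 with a bond order of 1.55.

How far along the way does that put each of the two drawn changes? C4-C8 has covered 20% of the way to its product bond order, and C7-S9 has covered 57% of the way to its product bond order. On average the two forming and breaking bonds stand at 39% of their change in bond order. As to the position of the saddle point, the blind forecast that the transition state would be central does not hold: the saddle point is early.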